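Study notes, nitrone step. Reactant end of the path, every bond still as drawn. One partner is `C1CC1[N+:4](=[CH2:1])[O-:9]`: C1 is a methylene end, doubly bonded to N4; N4 carries the formal plus charge and a cyclopropyl ring; O9 is bonded to N4 and carries the formal minus charge. The other partner is `C1C[C:3](=[O:7])C1`, a four-membered carbon ring in which C3 bears O7 through a double bond. The drawn result is `C1C[C:3]2(C1)[O:9][N:4](C1CC1)[CH2:1][O:7]2`.

As drawn, from left to right, this step is a 1,3-dipolar cycloaddition of a nitrone to a carbonyl group.

Now compare the two sides atom by atom. C1 picks up O7 as a new neighbour and O9 picks up C3, so two bonds form: C1-O7 and O9-C3. C1-N4 drops to a single bond. O7-C3 drops to a single bond. In the drawn result C1 is a methylene between N4 and O7, O9 stands between N4 and C3, and the formal charges on N4 and O9 are gone. The new ring runs C3, O9, N4, C1, O7 and back to C3, so it has five atoms. Three of them, C1, N4 and O9, come from the nitrone, and two, C3 and O7, from the ketone. C3 is shared between that ring and the four-membered ring, a spiro centre. The cyclopropyl ring stays on N4.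

Conventions for these notes: unless something else is named, an energy here is an electronic energy at B3LYP-D3(BJ)/def2-SVP in the gas phase, and a barrier is counted from the complex of the two partners. Bond orders are Wiberg bond orders in the IAO basis.

What do the distances C1-O7 and O9-C3 look like at a point on the climb, and what energy goes with them? At 49% of the stretch of the path in which the bonds change the electronic energy at B3LYP-D3(BJ)/def2-SVP in the gas phase is 15.6 kcal/mol above the complex of the two partners, with C1-O7 at 2.08 Å (bond order 0.25), O9-C3 at 1.91 Å (0.40).

Where on the stretch does the transition state lie? The transition state lies at 59% of the stretch of the path in which the bonds change.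

How high is that saddle point? The calculation gives a 16.9 kcal/mol barrier in electronic energy above the complex of the two partners at B3LYP-D3(BJ)/def2-SVP in the gas phase. Beside it stands a 16.0 kcal/mol barrier in electronic energy above the complex of the two partners at ωB97M-V/def2-TZVP//B3LYP-D3(BJ)/def2-SVP in the gas phase.

How far have the bond changes come at the transition state? Judged by how far the bond changes have come at the transition state, 47% on average (under 40% early, over 60% late), the transition state is central; the per cent of the stretch says where it lies on the way, which is another measure. The path runs in one stage.

Back to C1-O7 and O9-C3, the two bonds through which the ring closes. At 100% of the stretch of the path in which the bonds change the electronic energy at B3LYP-D3(BJ)/def2-SVP in the gas phase is 2.5 kcal/mol below the complex of the two partners, with C1-O7 at 1.47 Å (bond order 0.88), O9-C3 at 1.48 Å (0.88).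

The point at 100% of that stretch is not the path's end: its energy stands 3.1 kcal/mol above the minimum at the product end of the path. Overall the step has a -5.6 kcal/mol reaction energy in electronic energy between the minima at the two ends of the path at B3LYP-D3(BJ)/def2-SVP in the gas phase.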